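`C[C:5](C)=[S+:6][O-:2].CC(C)(C)C[C:3]#[CH:4]`

The ring of atoms in which the bonds change is made up of C3, C4, O2, S6 and C5, and the step is drawn as `C[C:5](C)=[S+:6][O-:2].CC(C)(C)C[C:3]#[CH:4]>>CC(C)(C)C[C:3]1=[CH:4][O:2][S:6][C:5]1(C)C`. The step drawn here, read from left to right, is a 1,3-dipolar cycloaddition of a sulfine (a thiocarbonyl oxide) to an alkyne. The left side has two molecules. The sulfine `C[C:5](C)=[S+:6][O-:2]` carries a formal positive charge on S6 and a formal negative charge on O2, and S6 is double-bonded to C5, the carbon that bears two methyl groups. The alkyne `[CH:4]#[C:3]CC(C)(C)C` is terminal: C3 and C4 share the triple bond, C4 bears the hydrogen, and C3 bears the neopentyl group. The right side has one uncharged molecule, `CC(C)(C)C[C:3]1=[CH:4][O:2][S:6][C:5]1(C)C`, with a five-membered ring. Two bonds are new on the product side. C5-C3 forms between the methyl-bearing carbon of the sulfine and the neopentyl-bearing carbon of the alkyne. O2-C4 forms between the oxygen of the sulfine and the terminal carbon of the alkyne. The drawing has no bond severed outright. C5-S6 drops to a single bond, and C3-C4 drops to a double bond. The formal charges on S6 and O2 are gone from the product side.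
The class is one in which two molecules become one; geometries, harmonic frequencies and energies are all computed at B3LYP-D3(BJ)/def2-SVP in the gas phase; each reaction energy is the difference between the separate, relaxed molecules of the two sides: what the product side has, less what the reactant side has. This step's reaction energy: -54.7 kcal/mol in electronic energy, -49.9 kcal/mol with zero-point energy; the correction is +4.8 kcal/mol. The correction is a change in zero-point energy, the energy that every vibration keeps even at absolute zero: where two molecules join, part of their translation and rotation turns into new vibrations, which add to the product side's zero-point energy. Whatever the class, over 22,029 computed steps in which two molecules become one, the largest with 28 non-hydrogen atoms, the correction has a median of +4.5 kcal/mol, and four in five lie between +3.4 kcal/mol and +5.6 kcal/mol; for a similar step of a class not counted here: add 4.5 kcal/mol to its electronic reaction energy; margin 1.1 kcal/mol. That margin comes from the classes counted, most of them cycloadditions, and holds less often outside them. For the 679 steps counted in this class alone the correction has a median of +4.3 kcal/mol and spans +3.8 kcal/mol to +4.8 kcal/mol in four cases of five; this step lies at the upper end of that range. The class's rule gives a further step's reaction energy with zero-point energy as its electronic reaction energy plus 4.3 kcal/mol, give or take 0.5 kcal/mol, as far as that range reaches from the median; such a margin covers the correction alone and says nothing of how accurate either reaction energy is. For this step the count of molecules alone leads to -50.2 kcal/mol, the calculation to -49.9 kcal/mol: a gap of 0.3 kcal/mol, inside the count's margin of 1.1 kcal/mol. By the class's rule the estimate is -54.7 kcal/mol plus 4.3 kcal/mol, or -50.4 kcal/mol: a gap of 0.5 kcal/mol to the computed -49.9 kcal/mol, inside that rule's margin of 0.5 kcal/mol; the nearer estimate is the coarser one. A basis as small as def2-SVP describes oxidised sulfur poorly. This step's electronic reaction energy is better taken from ωB97M-V/def2-TZVP, which on the same geometries gives -43.4 kcal/mol.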